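The azide `COC(=O)C[N:5]=[N+:6]=[N-:8]` carries a methylene group on N5, and that methylene group bears the ester group; N6 stands in the middle of the chain, and N8 is the bare terminal nitrogen. The alkyne `FC[C:1]#[CH:3]` has two carbons of unequal substitution: C1 bears the fluoromethyl group, and C3 bears a hydrogen. Either end of the azide can meet either end of the alkyne, and in each case two bonds form. On the substituted carbon at terminal nitrogen path, `COC(=O)C[N:5]=[N+:6]=[N-:8].FC[C:1]#[CH:3]>>COC(=O)C[n:5]1[n:6][n:8][c:1](CF)[cH:3]1`, the new bonds are N5-C3 and N8-C1. In the product `COC(=O)C[n:5]1[cH:3][c:1](CF)[n:8][n:6]1`, the ring carbon with the fluoromethyl group is bonded to N8, and C3 with its hydrogen sits next to N5. On the substituted carbon at substituted nitrogen path, `COC(=O)C[N:5]=[N+:6]=[N-:8].FC[C:1]#[CH:3]>>COC(=O)C[n:5]1[n:6][n:8][cH:3][c:1]1CF`, the new bonds are N5-C1 and N8-C3. In the product `COC(=O)Cn1nncc1CF`, the fluoromethyl group and the chain with the ester group stand on neighbouring ring atoms. Each product holds a five-membered ring with three adjacent nitrogen atoms.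

From these structures the forecaster reasoned that the fluoromethyl group would act as an inductive acceptor alone. It reasoned that the methylene link would insulate the azide from the ester group. The forecaster judged that the orbital match would be balanced, and that the cost of distortion in the forming ring would then decide. Placing C1 beside N5 should put two substituents on adjacent ring atoms and should force them to splay apart. With C1 at N8, a hydrogen should stand beside the substituted nitrogen, and the alkyne should need to bend slightly less. The forecaster expected that the substituted carbon at terminal nitrogen path would have the lower barrier.

Unless the sentence names something else, read every energy as electronic energy at ωB97M-V/def2-TZVP on geometries from B3LYP-D3(BJ)/def2-SVP in the gas phase and every barrier as measured from the separated molecules. The blind forecast that the substituted carbon at terminal nitrogen path would have the lower barrier does not hold: the barrier in electronic energy above the separated molecules at ωB97M-V/def2-TZVP//B3LYP-D3(BJ)/def2-SVP in the gas phase on the substituted carbon at terminal nitrogen path, 17.2 kcal/mol, and that on the substituted carbon at substituted nitrogen path, 17.7 kcal/mol, are about the same.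

The saddle points themselves come next. The bond orders are of Wiberg's kind, in the IAO basis, at B3LYP-D3(BJ)/def2-SVP. At one saddle point the two forming bonds differ in length: N8-C1 at the transition state of the substituted carbon at terminal nitrogen path, 2.23 Å, is longer than N5-C3, 2.15 Å. In terms of progress, N5-C3 and N8-C1 are about equally far along at the transition state of the substituted carbon at terminal nitrogen path. The rival saddle point also has two bonds of unequal length: N8-C3 at the transition state of the substituted carbon at substituted nitrogen path, 2.13 Å, is shorter than N5-C1, 2.19 Å. Its progress reads in the same way: N8-C3 and N5-C1 are about equally far along at the transition state of the substituted carbon at substituted nitrogen path.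

Set side by side, the barrier in electronic energy above the separated molecules at ωB97M-V/def2-TZVP//B3LYP-D3(BJ)/def2-SVP in the gas phase of the substituted carbon at substituted nitrogen path and that of the substituted carbon at terminal nitrogen path lie 0.5 kcal/mol apart, which counts as about the same. The substituted carbon at terminal nitrogen path and the substituted carbon at substituted nitrogen path lie too close to name a winner. Along the reaction coordinate, the transition state is early in both paths. The two paths are about the same in the mean share of their change in bond order that the two forming bonds have made and the synchronicity, all at the transition state.

The two products differ in where the fluoromethyl group stands on the ring, and they enter the comparison as well: the reaction energy in electronic energy between the separate, relaxed molecules of the two sides at ωB97M-V/def2-TZVP//B3LYP-D3(BJ)/def2-SVP in the gas phase on the substituted carbon at terminal nitrogen path, -76.4 kcal/mol, is higher than that on the substituted carbon at substituted nitrogen path, -77.7 kcal/mol. A second pair of barriers closes the comparison: the barrier in electronic energy above the separated molecules at B3LYP-D3(BJ)/def2-SVP in the gas phase on the substituted carbon at terminal nitrogen path, 11.5 kcal/mol, and that on the substituted carbon at substituted nitrogen path, 11.0 kcal/mol, are about the same.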